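`c1(ccc[c:7]([C@@H:4]2[N:9]([CH2:2][CH2:8][C@@H:3]([CH2:10]2)[N:1](C2CCC2)C(COc2ccccc2)=O)[S:6](=O)(=O)[CH3:5])c1)F`

Look at the rings first, before your question about how this molecule moves. A piperidine ring sits at the centre, and its nitrogen N9 carries a methanesulfonyl group through S6. Its carbon C4 carries a fluorophenyl ring through C7, and its carbon C3 carries the amide nitrogen N1. That nitrogen holds a cyclobutyl ring and a phenoxyacetyl group, whose phenyl ring hangs from the chain through oxygen. `c1(ccc[c:7]([C@@H:4]2[N:9]([CH2:2][CH2:8][C@@H:3]([CH2:10]2)[N:1](C2CCC2)C(COc2ccccc2)=O)[S:6](=O)(=O)[CH3:5])c1)F` The moving part, C2-C8-C3-C10-C4-N9, is the piperidine ring itself, and the other rings hang from it. The motion is a piperidine ring leaving its chair. The chair is the one in which N1 on C3 is equatorial, C7 on C4 is equatorial and S6 on N9 is equatorial. A neural network potential named OrbMol v2 produced geometries and energies.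

The forecaster mistakenly took the sulfonylated nitrogen N9 to be nearly flat in the starting chair, where it is pyramidal, and reasoned that it held its sulfonyl group close to the mean plane of the ring, right beside the aryl group at C7. It judged that this strain between neighbours made the chair a shallow minimum, and that leaving it let the torsion about N9-C4 swing the aryl group away, repaying part of the usual cost of a twist-boat. On the same premise, it also thought a flattened nitrogen made a soft ring corner, trimming the torsional cost of the half-chair-like transition region. On these grounds it set both the barrier and the twist form below the values of a plain cyclohexane-type ring. It took the amide on C3 to be remote from the sulfonyl group and able to stay pseudo-equatorial, the cis relationship of C3 and C4 keeping both groups outward. It allowed that group only a small penalty from flagpole contact and eclipsing along C8-C3 and C3-C10.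

Here is what the calculation found. The two minima are a chair and a boat-like form. The scale is gas-phase electronic energy, from the starting form, unless said otherwise. On its way the ring crosses a saddle point 4.0 kcal/mol above the start in electronic energy, and that same crossing presents a barrier of 4.2 kcal/mol in free energy at 298 K, low modes treated after Grimme. The path began from one starting conformer. The angle sum at N9 reads 360° at the top, against about 335° in the chair and about 360° in the boat-like form. S6-N9 turns as well on the way. The potential mimics ωB97M-V with def2-TZVPD.

Where does the ring end up? Counted from the start, the final form is 1.5 kcal/mol higher in electronic energy. In free energy at 298 K the end lies at 1.7 kcal/mol against the start. The final form faces a barrier of 2.5 kcal/mol in electronic energy for the way back. The other chair lies beyond this step and was left out.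

Now hold the forecast against these numbers. The guess of 8.5 kcal/mol for the barrier in electronic energy proved 4.5 kcal/mol too high. On the end minus the start in electronic energy the forecaster gave 3.5 kcal/mol, which is 2.0 kcal/mol too high.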